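In the dipole `CC(=O)[N-:2][N+:4](C)=[CH2:1]` the methylene carbon C1 is doubly bonded to the cationic nitrogen N4, which carries a methyl group. The anionic nitrogen N2 stands next to N4 and bears an acetyl group. In the alkene `C/[CH:9]=[CH:8]/[N+](=O)[O-]` the nitro group sits on C8 and a methyl group on C9.

Which bonds must change? C1-C8 forms and N2-C9 forms, and the product `CC(=O)[N:2]1[N:4](C)[CH2:1][C@H:8]([N+](=O)[O-])[C@H:9]1C` holds a five-membered ring. C1-N4 drops to a single bond, and C8-C9 drops to a single bond as well. The transition state has the exo shape.

How high would the climb be, judged from the structures alone? The forecaster reasoned that the nitro group should keep the barrier down by closing the frontier orbital gap to the dipole. It reasoned that the acetyl group would temper the nucleophilicity of N2. For the reaction energy, the forecaster argued that two sigma bonds replacing two pi bonds should release much energy. It thought that the dipole's lost conjugation with the acetyl group would give a part of that back.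

A convention comes before any number: what follows is electronic energy at ωB97M-V/def2-TZVP on geometries from B3LYP-D3(BJ)/def2-SVP in the gas phase wherever nothing else is named, with each barrier counted from the separated molecules. For this saddle point the calculation gives a barrier in electronic energy above the separated molecules at ωB97M-V/def2-TZVP//B3LYP-D3(BJ)/def2-SVP in the gas phase that comes to 7.0 kcal/mol. The blind forecast of 12.0 kcal/mol for the barrier in electronic energy above the separated molecules at ωB97M-V/def2-TZVP//B3LYP-D3(BJ)/def2-SVP in the gas phase came out 5.0 kcal/mol too high. On the other side of the saddle point stands a reaction energy of -48.9 kcal/mol in electronic energy between the separate, relaxed molecules of the two sides at ωB97M-V/def2-TZVP//B3LYP-D3(BJ)/def2-SVP in the gas phase. As to the energy of the ring closure, the blind forecast of -30.0 kcal/mol for the reaction energy in electronic energy between the separate, relaxed molecules of the two sides at ωB97M-V/def2-TZVP//B3LYP-D3(BJ)/def2-SVP in the gas phase came out 18.9 kcal/mol too high.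

What does the same saddle point give in other kinds of energy? With the vibrations counted at their ground level one finds a barrier in electronic energy with zero-point energy above the separated molecules at ωB97M-V/def2-TZVP//B3LYP-D3(BJ)/def2-SVP in the gas phase that comes to 8.7 kcal/mol. The thermal step leads to a barrier in enthalpy above the separated molecules at ωB97M-V/def2-TZVP//B3LYP-D3(BJ)/def2-SVP in the gas phase that comes to 8.1 kcal/mol.

The free energy of activation is the difference in free energy between the saddle point and the starting molecules, the quantity that enters a rate constant. Here it appears as a barrier in free energy (harmonic, 1 atm) above the separated molecules at ωB97M-V/def2-TZVP//B3LYP-D3(BJ)/def2-SVP in the gas phase that comes to 22.4 kcal/mol. Treating the soft vibrations differently yields a barrier in free energy (low modes after Grimme, 1 atm) above the separated molecules at ωB97M-V/def2-TZVP//B3LYP-D3(BJ)/def2-SVP in the gas phase that comes to 22.7 kcal/mol.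

What do other levels say on the same geometries? Side by side, on the geometries optimised at B3LYP-D3(BJ)/def2-SVP, the saddle point's and those of the minima on both sides, the barrier in electronic energy above the separated molecules in the gas phase comes to 1.4 kcal/mol at B3LYP-D3(BJ)/def2-SVP, 7.4 kcal/mol at M06-2X/def2-TZVP, 0.5 kcal/mol at PBE0-D3(BJ)/def2-SVP and 7.0 kcal/mol at ωB97M-V/def2-TZVP. Against the level of the geometry, going from B3LYP-D3(BJ)/def2-SVP to M06-2X/def2-TZVP//B3LYP-D3(BJ)/def2-SVP, in electronic energy in the gas phase, raises the barrier, counted from the separated molecules, by 5.9 kcal/mol. Likewise, going from B3LYP-D3(BJ)/def2-SVP to PBE0-D3(BJ)/def2-SVP//B3LYP-D3(BJ)/def2-SVP, in electronic energy in the gas phase, moves the barrier, counted from the separated molecules, by 1.0 kcal/mol, which counts as about the same.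

Which standard state is meant remains to be settled. With the other standard state the optimised structures give a barrier in free energy (low modes after Grimme, 1 M) above the separated molecules at ωB97M-V/def2-TZVP//B3LYP-D3(BJ)/def2-SVP in the gas phase that comes to 20.8 kcal/mol.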